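`COC(=O)Oc1cccc(-[n:5]2[n:7][n:9][c:6](C)[n:8]2)c1`

Take the bonds C6-N9 and N5-N7 in this reaction: `COC(=O)Oc1cccc(-[n:5]2[n:7][n:9][c:6](C)[n:8]2)c1>>COC(=O)Oc1cccc([N-:5][N+:8]#[C:6]C)c1.[N:7]#[N:9]`. What has to be made and what has to be broken? Those two bonds break, and no bond forms between atoms that were apart at the start. The step drawn here, read from left to right, is a loss of dinitrogen from a 2,5-disubstituted tetrazole to a nitrile imine.

Start with the left side, `COC(=O)Oc1cccc(-[n:5]2[n:7][n:9][c:6](C)[n:8]2)c1`, and walk round the ring with me. You have a five-membered ring of four nitrogens and one carbon. Going round from N5 you meet N7, N9, C6, N8, and then N5 again. What sits on these atoms? N5 carries the aryl ring. C6 carries a methyl group. N7, N9 and N8 carry no substituent at all. And the aryl ring? It is a benzene ring, joined to N5 through one of its carbons, and it bears a methoxycarbonyloxy group in the meta position to that carbon: an oxygen on the ring, then a carbonyl carbon, then a methoxy group. That group appears unchanged on the right side.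

Now cut the ring at the two bonds. What comes off? N7 and N9, still joined to each other, leave as dinitrogen, `[N:7]#[N:9]`, and N7-N9 is drawn there as a triple bond. What stays behind? The other product, `C[C:6]#[N+:8][N-:5]c1cccc(OC(=O)OC)c1`, keeps N5, N8 and C6 joined in an open chain, with the aryl ring on N5 at one end and the methyl group on C6 at the other. C6-N8 is drawn as a triple bond in that product. Where do the formal charges stand? N5 bears the negative charge, N8 the positive one, and the reactant as drawn bears neither. So one neutral ring gives two molecules, one of them free of formal charges, the other neutral as a whole with two opposite formal charges on neighbouring nitrogens. How far along the path do the two breaking bonds stand at the saddle point, and how high is that saddle point?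

Counted from the minimum at the reactant end of the path, the energies are electronic, at B3LYP-D3(BJ)/def2-SVP in the gas phase; how far a bond has come is measured by the share made of its change in Wiberg bond order from end to end of the path. The barrier comes to 38.4 kcal/mol, the reaction energy to +16.4 kcal/mol. The saddle point has C6-N9 at 1.77 Å (bond order 0.54) and N5-N7 at 2.19 Å (bond order 0.31). There the two breaking bonds have come 67% of their way on the mean; in its class, 215 steps computed alike, the median is 68% and eight of ten lie between 67% and 70%: this step lies at the lower edge of that span, within a point of its end. Of these steps the half with a reaction energy of +18.9 kcal/mol or under has its saddle points at a median of 68%, the other half at 68%: within a point of each other: in this class the two halves do not part; this step is of the less uphill half. Its class beside two others computed alike, in the order of their median reaction energies; each gives that median and the median of how far the bonds have come at the saddle points: 229 steps of the kind a diimide reduction of an alkene: -71.4 kcal/mol, 21%; 397 steps of the kind a 1,3-dipolar cycloaddition of a nitrone to an alkene: -20.2 kcal/mol, 39%; this step's own class, 215 steps: +18.9 kcal/mol, 68%. On a next step of this step's class allow for 2 points to either side of the class's median: eight of ten or more of its steps lie within that.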